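Begin with the drawing: `C[N+:10](=[CH2:2])[CH-:9]/[C:6](C)=[C:8](/c1cccnc1)[CH3:5]>>C[N:10]([CH3:2])/[CH:9]=[C:6](/C)[C:8](c1cccnc1)=[CH2:5]`. What sits on the reacting atoms? In the reactant, C2 is a methylene end, double-bonded to N10, and N10 carries a methyl group and the formal positive charge. C9, bonded to N10, carries the formal negative charge and one hydrogen. C6 bears a methyl group. C8 bears a pyridine ring and the methyl carbon C5, and H5 sits on C5. One bond must form, H5-C2, and one must break, H5-C5. In the product, C5-C8 and C6-C9 are drawn double, while C8-C6 and N10-C2 are drawn single.

The step drawn here, read from left to right, is a [1,6] shift of hydrogen from a methyl group, cis to the dipole on the far carbon of the vinyl group, to the methylene end of a vinyl azomethine ylide, giving an N-methyl-1-aminodiene.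

The saddle point and the minima on both sides were optimised at B3LYP-D3(BJ)/def2-SVP in gas phase, and every other level is a single point on those geometries. A sceptic has to ask how far a barrier for this step differs from level to level. How high is it at each level, and how large is the reaction energy? Unless the sentence names something else, read every energy as electronic energy at B3LYP-D3(BJ)/def2-SVP in the gas phase and every barrier as measured from the reactant at its lowest located minimum.

Four other levels need checking. Take the first: in electronic energy in the gas phase, the change from B3LYP-D3(BJ)/def2-SVP to M06-2X/6-31G(d)//B3LYP-D3(BJ)/def2-SVP moves the barrier, counted from the reactant at its lowest located minimum, by 0.6 kcal/mol: the two values count as about the same. The second level shares its functional with the first and has another basis set: in electronic energy in the gas phase, the change from B3LYP-D3(BJ)/def2-SVP to M06-2X/def2-TZVP//B3LYP-D3(BJ)/def2-SVP raises the barrier, counted from the reactant at its lowest located minimum, by 2.6 kcal/mol. The third brings another functional, with the basis set of the geometry's own level: in electronic energy in the gas phase, the change from B3LYP-D3(BJ)/def2-SVP to ωB97X-D/def2-SVP//B3LYP-D3(BJ)/def2-SVP moves the barrier, counted from the reactant at its lowest located minimum, by 0.1 kcal/mol: the two values count as about the same. The fourth keeps that functional and takes the basis set of the second: in electronic energy in the gas phase, the change from B3LYP-D3(BJ)/def2-SVP to ωB97X-D/def2-TZVP//B3LYP-D3(BJ)/def2-SVP raises the barrier, counted from the reactant at its lowest located minimum, by 1.9 kcal/mol.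

Those are differences, and a paper quotes the barrier itself. How high is it in each case? The barrier in electronic energy above the reactant at its lowest located minimum in the gas phase, always with the saddle point and the minima on both sides as optimised at B3LYP-D3(BJ)/def2-SVP, comes to 3.5 kcal/mol at B3LYP-D3(BJ)/def2-SVP, 4.1 kcal/mol at M06-2X/6-31G(d), 6.1 kcal/mol at M06-2X/def2-TZVP, 3.4 kcal/mol at ωB97X-D/def2-SVP and 5.4 kcal/mol at ωB97X-D/def2-TZVP.

One question is left: how large is the reaction energy for each level? The step from `C=[N+](C)[CH-]/C(C)=C(\C)c1cccnc1` to `C=C(/C(C)=C\N(C)C)c1cccnc1` has a reaction energy of -22.7 kcal/mol at B3LYP-D3(BJ)/def2-SVP in the gas phase, in electronic energy, between the reactant and the product, each at its lowest located minimum. For the first of the four levels, the calculation assigns it a reaction energy of -26.6 kcal/mol at M06-2X/6-31G(d)//B3LYP-D3(BJ)/def2-SVP in the gas phase, in electronic energy, between the reactant and the product, each at its lowest located minimum. The second level brings a reaction energy of -25.0 kcal/mol at M06-2X/def2-TZVP//B3LYP-D3(BJ)/def2-SVP in the gas phase, in electronic energy, between the reactant and the product, each at its lowest located minimum. The third brings a reaction energy of -26.0 kcal/mol at ωB97X-D/def2-SVP//B3LYP-D3(BJ)/def2-SVP in the gas phase, in electronic energy, between the reactant and the product, each at its lowest located minimum. The fourth brings a reaction energy of -24.9 kcal/mol at ωB97X-D/def2-TZVP//B3LYP-D3(BJ)/def2-SVP in the gas phase, in electronic energy, between the reactant and the product, each at its lowest located minimum.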